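Two bonds have to be made in `CC(C)/[CH:6]=[S+:5]/[O-:9].C/[CH:7]=[CH:2]/C(F)(F)F>>CC(C)[C@@H:6]1[S:5][O:9][C@H:2](C(F)(F)F)[C@H:7]1C`: C6-C7 and O9-C2. No bond is drawn as breaking. C6-S5 drops to a single bond, and so does C7-C2.

As drawn, from left to right, this step is a 1,3-dipolar cycloaddition of a sulfine (a thiocarbonyl oxide) to an alkene. This sulfine has two forms, and this step starts from the one with the larger group on carbon across from the oxygen; its barrier and reaction energy count from that form alone.

What does each molecule bring to these bonds? The sulfine `CC(C)/[CH:6]=[S+:5]/[O-:9]` offers a chain of three atoms, C6, S5 and O9. C6 bears a hydrogen and the isopropyl group and is drawn doubly bonded to S5, which carries a formal positive charge. O9 is singly bonded to S5 and carries a formal negative charge.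

The alkene `C/[CH:7]=[CH:2]/C(F)(F)F` offers the double bond C7-C2. C7 bears a hydrogen and a methyl group, C2 a hydrogen and the trifluoromethyl group, and the two groups stand trans across that bond.

Which end joins which? C6, the carbon end of the sulfine, joins C7, the carbon with the methyl group, and O9, the oxygen end, joins C2, the carbon with the trifluoromethyl group. At the saddle point the reacting atoms form a ring of five atoms, and its shape is exo. Endo and exo go by the alkene's methyl group here, and not by its trifluoromethyl group.

What is new in the product? The product `CC(C)[C@@H:6]1[S:5][O:9][C@H:2](C(F)(F)F)[C@H:7]1C` has a five-membered ring of one sulfur, one oxygen and three carbons. S5 and O9 bear no formal charge, and C6, C7 and C2 are each a stereocentre.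

In this class two molecules meet at the saddle point; its barriers here are measured from the separated molecules, at B3LYP-D3(BJ)/def2-SVP, on that level's own geometries and harmonic frequencies, each gas ideal at 1 atm, 298.15 K. To the electronic barrier are added the changes in zero-point energy and thermal enthalpy and the entropy term, which is minus the temperature times the change in entropy. In electronic energy the barrier is 10.5 kcal/mol, in free energy 25.7 kcal/mol: this step's correction comes to +15.2 kcal/mol. +14.5 kcal/mol is the entropy term by itself: where two molecules moved and turned freely, one unit does so at the saddle point, and the rest has become vibration. Over 491 counted steps of the class: a median correction of +14.9 kcal/mol, +14.0 kcal/mol to +15.8 kcal/mol for four in five; this step's correction lies inside that range. With 14.9 kcal/mol added, the electronic barrier met the barrier in free energy within 0.9 kcal/mol in at least four of five counted steps; the same serves for a further step of the class. The rule's answer for this step is 25.4 kcal/mol, the calculated barrier 25.7 kcal/mol; they part by 0.3 kcal/mol: inside the margin.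

How often such an estimate holds was counted on some computed cases of the class; for further cases it may hold less often.

The def2-SVP basis is too small for the bonds of oxidised sulfur. On the same geometries the more reliable ωB97M-V/def2-TZVP gives this step an electronic barrier of 22.4 kcal/mol.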